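Look at what sits on the atoms that will react. In `FC(F)(F)[C:5]#[N+:8][O-:3]` the chain runs from C5 through N8 to O3, with a formal plus on N8 and a formal minus on O3, and C5 carries a trifluoromethyl group. In `C[C:7](C)=[CH:2]c1ccoc1` the double bond joins C2 and C7. C7 carries two methyl groups. C2 carries one hydrogen and a furyl ring.

The two molecules can meet in two ways, and each way closes a ring of five atoms holding C5, N8, O3, C2 and C7. On the methyl-bearing carbon at oxygen path, the new bonds are C5-C2 and O3-C7: `FC(F)(F)[C:5]#[N+:8][O-:3].C[C:7](C)=[CH:2]c1ccoc1>>C[C:7]1(C)[O:3][N:8]=[C:5](C(F)(F)F)[C@@H:2]1c1ccoc1`. On the methyl-bearing carbon at carbon path, the new bonds are C5-C7 and O3-C2: `FC(F)(F)[C:5]#[N+:8][O-:3].C[C:7](C)=[CH:2]c1ccoc1>>C[C:7]1(C)[C:5](C(F)(F)F)=[N:8][O:3][C@H:2]1c1ccoc1`. Either way C2-C7 drops to a single bond. C5 and N8 are joined by a double bond in both products, and O3 stays on N8. The trifluoromethyl-bearing carbon ends up beside the furyl-bearing carbon in one product and beside the dimethyl carbon in the other.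

The forecaster reasoned that C5 would form its bond closely and would feel whatever sits on the alkene carbon it meets. The forecaster argued that O3 would bond more loosely and would tolerate a busy partner. It reasoned that bringing C5 onto C7 would be costly, with a trifluoromethyl group on one carbon and two methyl groups on the other. It thought that C2 should be much easier for C5 to reach because a flat furyl ring could rotate away. The forecaster reasoned that the electron-poor dipole would react through an empty orbital concentrated on C5. It argued that C5 should seek the alkene carbon with the larger filled-orbital coefficient. It judged that this would be the end bearing the hydrogen and the aryl group. The forecaster expected that both factors would point the same way and that the path with oxygen at the methyl-bearing carbon would have the clearly lower barrier.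

Unless the sentence names something else, read every energy as electronic energy at ωB97M-V/def2-TZVP on geometries from B3LYP-D3(BJ)/def2-SVP in the gas phase and every barrier as measured from the separated molecules. The blind forecast that the methyl-bearing carbon at oxygen path would have the lower barrier holds: the barrier in electronic energy above the separated molecules at ωB97M-V/def2-TZVP//B3LYP-D3(BJ)/def2-SVP in the gas phase on the methyl-bearing carbon at carbon path, 13.4 kcal/mol, is higher than that on the methyl-bearing carbon at oxygen path, 11.6 kcal/mol. As for the size of the gap, the blind forecast of 4.0 kcal/mol for the gap by which the methyl-bearing carbon at oxygen path would lie below the other, both barriers taken in electronic energy above the separated molecules at ωB97M-V/def2-TZVP//B3LYP-D3(BJ)/def2-SVP in the gas phase, came out 2.2 kcal/mol too large.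

Now the two transition states, where the reacting atoms form a ring of five atoms on each path. By bond order is meant the Wiberg bond order in the IAO basis, by charge the IAO charge, at B3LYP-D3(BJ)/def2-SVP. In the calculation, C5-C2 has covered 29% of the way to its product bond order at the transition state of the methyl-bearing carbon at oxygen path, and O3-C7 has covered 20% of the way to its product bond order. Turning to the other pair of new bonds, C5-C7 has covered 31% of the way to its product bond order at the transition state of the methyl-bearing carbon at carbon path, and O3-C2 has covered 18% of the way to its product bond order. The transition state is early in both paths.

With both paths followed this far, they can be set side by side. The methyl-bearing carbon at oxygen path is favoured over the methyl-bearing carbon at carbon path, of the paths computed, and the barrier in electronic energy above the separated molecules at ωB97M-V/def2-TZVP//B3LYP-D3(BJ)/def2-SVP in the gas phase of the methyl-bearing carbon at oxygen path lies 1.8 kcal/mol below that of the methyl-bearing carbon at carbon path.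

What do the atoms carry at these two saddle points? At O3, the charge on O3 at the transition state of the methyl-bearing carbon at carbon path, -0.30 e, and that at the transition state of the methyl-bearing carbon at oxygen path, -0.31 e, are about the same. The two alkene carbons show a charge of -0.16 e on C2 at the transition state of the methyl-bearing carbon at oxygen path and a charge of 0.09 e on C7. Their counterparts show a charge of -0.12 e on C2 at the transition state of the methyl-bearing carbon at carbon path and a charge of 0.03 e on C7. C5 has a charge of -0.05 e on C5 at the transition state of the methyl-bearing carbon at oxygen path, and the other path has a charge of -0.07 e on C5 at the transition state of the methyl-bearing carbon at carbon path.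

Once each ring is closed, the reaction energy in electronic energy between the separate, relaxed molecules of the two sides at ωB97M-V/def2-TZVP//B3LYP-D3(BJ)/def2-SVP in the gas phase on the methyl-bearing carbon at oxygen path, -58.4 kcal/mol, is lower than that on the methyl-bearing carbon at carbon path, -55.2 kcal/mol. One more pair of barriers belongs here: the barrier in electronic energy above the separated molecules at B3LYP-D3(BJ)/def2-SVP in the gas phase on the methyl-bearing carbon at carbon path, 6.8 kcal/mol, and that on the methyl-bearing carbon at oxygen path, 6.2 kcal/mol, are about the same.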